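The question asks what the step `CC/[CH:7]=[N+:2](/C)[CH2-:8].Br[C:5]#[CH:6]>>CC[C@@H:7]1[N:2](C)[CH2:8][CH:6]=[C:5]1Br` makes and breaks, and where it stands in its class. The step drawn here, read from left to right, is a 1,3-dipolar cycloaddition of an azomethine ylide to an alkyne. The bonds to make are two: C7-C5 forms, and C8-C6 forms. No bond has to break as drawn. C7-N2 drops to a single bond, and C5-C6 drops to a double bond. The left side holds two molecules. The ylide `[CH2-:8]/[N+:2](C)=[CH:7]\CC` has a positive charge on N2, which carries a methyl group, and a negative charge on C8, a methylene end; C7 bears an ethyl group and one hydrogen. The alkyne `[CH:6]#[C:5]Br` has bromine on C5 and hydrogen on C6. The right side holds one neutral molecule, `CC[C@H:7]1[C:5](Br)=[CH:6][CH2:8][N:2]1C`: a five-membered ring with N2 as its one nitrogen, and with C7 drawn as a stereocentre of a single configuration. Only the level of the energy changes: the geometries are those of B3LYP-D3(BJ)/def2-SVP; electronic energies in the gas phase are used throughout; a reaction energy is the difference between the separate, relaxed molecules of the two sides. From B3LYP-D3(BJ)/def2-SVP to ωB97M-V/def2-TZVP this step's reaction energy goes from -93.4 kcal/mol to -94.3 kcal/mol: the reaction energy shifts by -0.9 kcal/mol. In this class, with 482 steps counted, shifts run from -5.5 kcal/mol to -1.4 kcal/mol in eight cases of ten, with a median of -3.8 kcal/mol; this step is among those counted and lies over that span. With a further step of this class in hand, the estimate of the reaction energy at ωB97M-V/def2-TZVP is the value at B3LYP-D3(BJ)/def2-SVP less 3.8 kcal/mol, allowing 2.4 kcal/mol (how far the span above reaches from its median); it is the shift's spread that the margin measures: how near either level comes to the true value is another matter. On this step: -93.4 kcal/mol less 3.8 kcal/mol gives -97.2 kcal/mol; the calculation at ωB97M-V/def2-TZVP has -94.3 kcal/mol; 2.9 kcal/mol apart, outside the margin.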